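`C[C:4]#[N+:5][O-:6].C/[N:3]=[CH:2]/CC(F)(F)F>>C[C:4]1=[N:5][O:6][C@@H:2](CC(F)(F)F)[N:3]1C`

`C[C:4]#[N+:5][O-:6].C/[N:3]=[CH:2]/CC(F)F>>C[C:4]1=[N:5][O:6][C@H:2](CC(F)F)[N:3]1C`

Each of the two reactions drawn here, read from left to right, is a 1,3-dipolar cycloaddition of a nitrile oxide to an imine.

The single change between the two structures is one atom on the imine: the trifluoromethyl member carries three fluorines on the end carbon of its side chain, and the difluoromethyl member carries two fluorines and a hydrogen there. The nitrile oxide is the same in both members: a methyl group on C4, a triple bond from C4 to N5, and N5 bonded to O6, with a formal plus charge on N5 and a formal minus charge on O6. The imine has a methyl group on N3, a double bond between N3 and C2, and a hydrogen and a methylene group on C2. The changed group is bonded to that methylene carbon, two bonds away from C2, so it stands beyond the neighbours of the reacting atoms. In both members two bonds form, C4-N3 and O6-C2, and no drawn bond breaks. N3-C2 drops to a single bond, and C4-N5 is triple in the nitrile oxide and double in the product. Each product is a five-membered ring of C4, N5, O6, C2 and N3, with no formal charges. C4 and N3 each keep their methyl group, and C2 bears its hydrogen and the fluorinated side chain.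

Every barrier below is computed at B3LYP-D3(BJ)/def2-SVP in the gas phase; both kinds of energy are computed on one set of geometries, optimised at B3LYP-D3(BJ)/def2-SVP, with the harmonic frequencies from there; no lower barrier is named where the two lie within 1.0 kcal/mol; for either member a barrier is the height above the separated molecules; the zero-point-corrected energy is the electronic energy plus the zero-point energy of the harmonic vibrations.

The trifluoromethyl member comes to a barrier of 7.4 kcal/mol in electronic energy, the difluoromethyl member to one of 5.4 kcal/mol: the two lie 2.0 kcal/mol apart, and the difluoromethyl member has the lower barrier.

In the zero-point-corrected energy the barrier is 8.2 kcal/mol for the trifluoromethyl member and 6.3 kcal/mol for the difluoromethyl member; between the two lies a gap of 1.9 kcal/mol, the difluoromethyl member being the lower.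

With the change of the kind of energy the trifluoromethyl member's barrier moves by +0.8 kcal/mol and the difluoromethyl member's by +0.9 kcal/mol: the gap (the difluoromethyl member's barrier less the trifluoromethyl member's) goes from -2.0 kcal/mol to -1.9 kcal/mol and so moves by 0.1 kcal/mol.

Over 70 counted pairs, made of 61 reactions of this class, a single barrier moves by a median of 1.0 kcal/mol, the gap of a pair by a median of 0.4 kcal/mol, signs left aside; eight of ten gaps stay within 0.7 kcal/mol; counted over the 59 pairs whose gap is called in electronic energy: the same order in the zero-point-corrected energy in 58, the other order in none, too close to call in 1; this pair is one of those counted.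

As for a further pair of this class, the gap in electronic energy carries over to the zero-point-corrected energy as it is, within 0.7 kcal/mol in eight cases of ten; the barriers themselves move at least twice as far: 1.0 kcal/mol in the median against 0.4 kcal/mol; these numbers leave aside how near the harmonic treatment comes to the truth.

For this pair the gap's move is 0.1 kcal/mol: within the 0.7 kcal/mol that covers eight cases of ten; the difluoromethyl member has the lower barrier in electronic energy and in the zero-point-corrected energy alike: the order holds.

How often such an estimate holds was counted on some computed cases of the class; for further cases it may hold less often.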